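`C[C:6](=[O:3])[O:9][C@H:7](C(F)(F)F)[CH2:5][N+](=O)[O-]>>C[C:6]([OH:3])=[O:9].O=[N+]([O-])/[CH:5]=[CH:7]/C(F)(F)F`

`CC(C)(C)[C@H:7]([O:9][C:6](C)=[O:3])[CH2:5][N+](=O)[O-]>>C[C:6]([OH:3])=[O:9].CC(C)(C)/[CH:7]=[CH:5]/[N+](=O)[O-]`

The two reactions shown share their class: either one, taken from left to right as drawn, is an ester pyrolysis (syn elimination of an acid from a carboxylic or carbonic ester).

Shared by the trifluoromethyl member and the tert-butyl member: one molecule on the left-hand side, an acetate ester of a nitro alcohol. In it O9 links the carbonyl carbon C6 to C7, C6 has a double bond to O3, and C7 is bonded to C5, the carbon that carries the nitro group and H5. The right-hand side has two molecules, acetic acid and a nitroalkene. New on the right is H5-O3, which forms in the acid. Gone are H5-C5 and C7-O9: both break. Also different as drawn: C5-C7 rises to a double bond, O9-C6 rises to a double bond, and C6-O3 drops to a single bond. In the acid, then, O9 is the carbonyl oxygen and O3 the hydroxyl oxygen, the reverse of their roles in the ester. The one group changed between the members is the group on C7: trifluoromethyl in one, tert-butyl in the other. On the left-hand side it is bonded directly to C7, an atom whose bonds change. On the right-hand side it is on C7 again, in the nitroalkene, where C7 is a carbon of the double bond to C5.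

Neither the level nor the medium changes: each number is a reaction energy at B3LYP-D3(BJ)/def2-SVP in the gas phase; the four numbers rest on the structures optimised at B3LYP-D3(BJ)/def2-SVP, on which the harmonic frequencies are computed at the same level; for both members the reaction energy is taken between the separate, relaxed molecules of the two sides, right-hand side less left-hand side; two reaction energies within 1.0 kcal/mol of each other are too close to call; otherwise the more negative one is named as the lower; zero-point correction means adding, for each molecule, the energy that its harmonic vibrations keep at absolute zero.

For the reaction energy in electronic energy the calculation returns 22.4 kcal/mol for the trifluoromethyl member and 18.9 kcal/mol for the tert-butyl member: the tert-butyl member is lower in reaction energy by 3.5 kcal/mol.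

In the zero-point-corrected energy the reaction energy of the trifluoromethyl member is 19.8 kcal/mol and that of the tert-butyl member 16.1 kcal/mol: a difference of 3.7 kcal/mol, and the tert-butyl member lies lower.

The difference, the tert-butyl member's reaction energy less the trifluoromethyl member's, is itself a reaction energy: that of a formal exchange, the tert-butyl member's reaction run forwards and the trifluoromethyl member's run backwards.

The step from electronic energy to the zero-point-corrected energy changes the reaction energy of the trifluoromethyl member by -2.6 kcal/mol and that of the tert-butyl member by -2.8 kcal/mol; the difference was -3.5 kcal/mol and becomes -3.7 kcal/mol: a change of 0.2 kcal/mol.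

In this class, where 204 pairs of 220 reactions are counted, a reaction energy shifts by 2.9 kcal/mol in the median, a difference by 0.2 kcal/mol (sizes only); eight in ten differences change by 0.4 kcal/mol at most; a lower member is named in electronic energy in 128 pairs; in the zero-point-corrected energy that member stays lower in 124, gives way in none, and the call is too close in 4; this pair is one of the pairs counted for the class.

For one more pair from the class, the difference in electronic energy is kept as the estimate in the zero-point-corrected energy, with 0.4 kcal/mol either way covering eight cases out of ten; the ranking is kept in 124 of 128 ranked pairs; one reaction energy alone shifts by 2.9 kcal/mol in the median, at least double the 0.2 kcal/mol of a difference; the counts compare one setting with the other and give no verdict on the harmonic treatment.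

This pair's own difference changes by 0.2 kcal/mol between the two settings, within the rule's 0.4 kcal/mol; in electronic energy as in the zero-point-corrected energy, the lower reaction energy belongs to the tert-butyl member.

How often such an estimate holds was counted on some computed cases of the class; for further cases it may hold less often.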